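`C[C@H:3](C1CCC1)[OH:7].C1C[C:5](=[O:1])C1`

C3 carries a methyl group, a cyclobutyl group, the hydroxyl oxygen O7 and the hydrogen H3, and H7 sits on O7. C5 is the carbonyl carbon of the other molecule and bears O1. Each molecule holds one four-membered ring: a substituent in the alcohol, the ring of the ketone itself. The reaction as drawn is `C[C@H:3](C1CCC1)[OH:7].C1C[C:5](=[O:1])C1>>C[C:3](C1CCC1)=[O:7].C1C[CH:5]([OH:1])C1`. As drawn, from left to right, this step is an uncatalysed transfer of two hydrogens from an alcohol to a carbonyl group.

Two bonds form, H3-C5 and H7-O1, and two break, H3-C3 and O7-H7. C3-O7 rises to a double bond, and C5-O1 drops to a single bond.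

From the structures one would expect H7 to pass as a proton and H3 as a hydride in one motion through a cyclic arrangement. The forecaster reasoned that the hydride would have to travel between two carbons held apart by that arrangement. It reasoned that no metal or acid would stabilise the partial charges developing on O7 and O1. It expected the methyl and cyclobutyl groups on C3 to ease the loss of hydride mildly. It expected the four-membered ring to make C5 a slightly better acceptor. It judged that neither effect would change the picture drastically.

For the overall energy, the forecaster reasoned that the two sides would be nearly a mirror, with one secondary alcohol and one ketone on each. It expected the difference to lie in the rings. It expected C5 to gain from passing from planar to tetrahedral. It expected the cyclobutyl group on C3 to remain a mere substituent. It concluded that the step would run downhill.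

The height of the saddle point comes first. Here the level is ωB97M-V/def2-TZVP//B3LYP-D3(BJ)/def2-SVP in the gas phase, energies are told in electronic energy and a barrier is measured from the separated molecules, save where something else is named. The calculation gives a 27.6 kcal/mol barrier above the separated molecules, in electronic energy at ωB97M-V/def2-TZVP//B3LYP-D3(BJ)/def2-SVP in the gas phase. The blind forecast of 42.0 kcal/mol for the barrier in electronic energy above the separated molecules at ωB97M-V/def2-TZVP//B3LYP-D3(BJ)/def2-SVP in the gas phase proved 14.4 kcal/mol too high.

The choice of functional and basis set is the next thing to vary. One set of structures, the saddle point and the minima on both sides as optimised at B3LYP-D3(BJ)/def2-SVP, gives a barrier in electronic energy above the separated molecules in the gas phase of 19.0 kcal/mol at B3LYP-D3(BJ)/def2-SVP, 28.5 kcal/mol at B3LYP/6-31G(d), 25.3 kcal/mol at M06-2X/6-31G(d), 20.6 kcal/mol at PBE0-D3(BJ)/def2-TZVP and 27.6 kcal/mol at ωB97M-V/def2-TZVP. In electronic energy in the gas phase, the change from B3LYP-D3(BJ)/def2-SVP to B3LYP/6-31G(d)//B3LYP-D3(BJ)/def2-SVP raises the barrier, counted from the separated molecules, by 9.5 kcal/mol. Next, in electronic energy in the gas phase, the change from B3LYP-D3(BJ)/def2-SVP to M06-2X/6-31G(d)//B3LYP-D3(BJ)/def2-SVP raises the barrier, counted from the separated molecules, by 6.3 kcal/mol. Then, in electronic energy in the gas phase, the change from B3LYP-D3(BJ)/def2-SVP to PBE0-D3(BJ)/def2-TZVP//B3LYP-D3(BJ)/def2-SVP raises the barrier, counted from the separated molecules, by 1.6 kcal/mol.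

What remains is where the step leads. The two ends of the path show a reaction energy that comes to 0.9 kcal/mol between the minima at the two ends of the path, in electronic energy at ωB97M-V/def2-TZVP//B3LYP-D3(BJ)/def2-SVP in the gas phase. The same minima give a reaction energy that comes to 1.4 kcal/mol between the minima at the two ends of the path, in electronic energy at B3LYP-D3(BJ)/def2-SVP in the gas phase. The separated molecules have a reaction energy that comes to 0.2 kcal/mol between the separate, relaxed molecules of the two sides, in electronic energy at ωB97M-V/def2-TZVP//B3LYP-D3(BJ)/def2-SVP in the gas phase. The blind forecast of -4.0 kcal/mol for the reaction energy in electronic energy between the separate, relaxed molecules of the two sides at ωB97M-V/def2-TZVP//B3LYP-D3(BJ)/def2-SVP in the gas phase proved 4.2 kcal/mol too low.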